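Both reactants share one carbon skeleton: `[CH3:7][C:1](=O)/[C:9](C)=[C:5](\C)O` is the hydroxy member and `[CH3:7][C:1](=O)/[C:9](C)=[C:5](\C)N` is the amino member. In each, the carbonyl carbon C1 bears the methyl carbon C7 and is joined to C9, which carries a methyl group of its own and a double bond to C5. C5 carries a second methyl group and the group that varies, hydroxy in one member and amino in the other. The step moves C7 from C1 to C5: C7-C5 forms and C7-C1 breaks, while C1-C9 rises to a double bond and C5-C9 drops to a single bond. The hydroxy member ends as `C[C:9](=[C:1]=O)[C:5](C)([CH3:7])O`, the amino member as `C[C:9](=[C:1]=O)[C:5](C)([CH3:7])N`. The reacting atoms C1, C5, C7 and C9 form a ring of four atoms at the transition state. The varied group thus stands directly on an atom that gains a bond.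

The forecaster reasoned that a saturated carbon moving across this spine would pass through a strongly polarized transition state, with positive charge spread along what remains. The forecaster argued that the group on C5 would control the barrier through how well it could push electron density along the spine. To the forecaster, a nitrogen lone pair would be a far better donor than a hydroxyl oxygen, and the polarized transition state should gain accordingly. The forecaster thought that conjugation in the amino reactant would claw back part of this advantage. The forecaster concluded that the amino member should have the lower barrier, and it judged how wide the gap should be.

Barriers are counted from the minimum at the reactant end of the path; unless something else is named they are given in electronic energy, in the gas phase, at ωB97M-V/def2-TZVP//B3LYP-D3(BJ)/def2-SVP. On the direction of the effect, the blind forecast that the amino member would have the lower barrier holds: the barrier in electronic energy above the minimum at the reactant end of the path at ωB97M-V/def2-TZVP//B3LYP-D3(BJ)/def2-SVP in the gas phase for the amino member, 70.2 kcal/mol, is lower than that for the hydroxy member, 73.3 kcal/mol. In the calculation, the barrier in electronic energy above the minimum at the reactant end of the path at ωB97M-V/def2-TZVP//B3LYP-D3(BJ)/def2-SVP in the gas phase of the hydroxy member lies 3.1 kcal/mol above that of the amino member. The blind forecast of 4.0 kcal/mol for the gap by which the amino member would lie below the other, both barriers taken in electronic energy above the minimum at the reactant end of the path at ωB97M-V/def2-TZVP//B3LYP-D3(BJ)/def2-SVP in the gas phase, came out 0.9 kcal/mol too large, which counts as a hit.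

Attention now turns to the transition state of each member. The charges are IAO charges and the bond orders are of Wiberg's kind, in the IAO basis, at B3LYP-D3(BJ)/def2-SVP. The varied group stands on C5. The bond to ask about is C7-C5, the one arriving there, and then C7-C1, the one leaving the carbonyl carbon. The two members are about the same in the share of its change in bond order that C7-C5 has made, the share of its change in bond order that C7-C1 has made, the charge on C7 and the charge on C1, all at the transition state. The transition state is central in both members.

The contrast lies at C5 itself, the atom that carries the varied group: the charge on C5 at the transition state of the hydroxy member, 0.38 e, is more positive than that at the transition state of the amino member, 0.28 e. Where the step ends, the reaction energy in electronic energy between the minima at the two ends of the path at ωB97M-V/def2-TZVP//B3LYP-D3(BJ)/def2-SVP in the gas phase for the amino member, 11.5 kcal/mol, is higher than that for the hydroxy member, 8.5 kcal/mol.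

One further pair of barriers belongs to the method that supplied the geometries. The calculation gives a 68.8 kcal/mol barrier in electronic energy above the minimum at the reactant end of the path at B3LYP-D3(BJ)/def2-SVP in the gas phase for the amino member. Beside it stands a 72.4 kcal/mol barrier in electronic energy above the minimum at the reactant end of the path at B3LYP-D3(BJ)/def2-SVP in the gas phase for the hydroxy member.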